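Question: which bonds change in the step below, and how high is its barrier?

In the reactant `COC/[N:3]=[C:1](\C)[O:8][C:7](C)=O`, N3 carries a methoxymethyl group and is joined by a double bond to C1. C1 carries a methyl group and a single bond to O8. O8 links C1 to C7, and C7 is the carbonyl carbon of an acetyl group: it carries a methyl group and a carbonyl oxygen. The four reacting atoms thus lie in one chain, N3, C1, O8, C7, and N3 stands three bonds away from C7 as drawn.

The product is `COC[N:3]([C:1](C)=[O:8])[C:7](C)=O`. Here N3 carries three carbon groups: the methoxymethyl group and two acetyl groups, one through C1 and one through C7. Both structures hold the same atoms, so they are isomers, and neither bears a formal charge. No hydrogen changes its place. The methoxymethyl group stays on N3, and each methyl group stays on its carbon.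

Comparing the two drawings gives the answer to the first part of the question. C7 keeps its methyl group and its carbonyl oxygen and exchanges one partner, O8 in the reactant for N3 in the product. The acetyl group of C7 therefore passes from O8 to N3: N3-C7 forms and O8-C7 breaks in the same step. Meanwhile C1-N3 drops to a single bond and C1-O8 rises to a double bond, so O8 becomes the carbonyl oxygen of the second acetyl group. The reactant's one carbonyl group and one carbon-nitrogen double bond give way to two carbonyl groups on a single nitrogen.

That leaves the second part: how high is the pass between these two structures?

Energies are electronic, at B3LYP-D3(BJ)/def2-SVP; the barrier is counted from the minimum at the reactant end of the path; each number in a solvent rests on single points at the gas-phase geometries and is set against the gas phase; 0.5 kcal/mol or less counts as about the same.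

For this transfer of the acetyl group, the calculation finds a barrier of 13.8 kcal/mol in the gas phase.

In the conductor-like model acetonitrile lowers the barrier by 0.7 kcal/mol and toluene lowers it by 0.4 kcal/mol: the second counts as about the same as in the gas phase.

In SMD acetonitrile lowers the barrier by 0.7 kcal/mol and toluene lowers it by 0.6 kcal/mol.

Which of the two continuum models is used, the conductor-like one or SMD, moves the barrier by no more than 0.5 kcal/mol for either solvent.

Charges are IAO charges.

The labelled atoms are N3, the nitrogen of the drawn double bond; C1, its carbon; O8, the oxygen between C1 and C7; and C7, the acetyl carbon: N3-C7 forms, O8-C7 breaks, C1-O8 rises to a double bond and C1-N3 drops to a single bond.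

The labelled atoms bear about as much charge, whatever its sign, at the transition state as at the reactant end of the path.

Take 100 steps computed alike whose labelled atoms bear about as much charge, signs aside, at the transition state: acetonitrile in the conductor-like model lowers the barrier in 48 of them, leaves it about the same in 35 and raises it in 17; this step is among the 48 with the lower barrier; in SMD acetonitrile lowers this step's barrier.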